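Which bonds have to be made, and which have to change, in `COC(=O)[c:2]1o[cH:6][cH:3][cH:8]1.COC(OC)[CH:5]=[O:1]>>COC(=O)[C@@:2]12O[C@@H:6]([CH:3]=[CH:8]1)[C@@H:5](C(OC)OC)[O:1]2`? C6-C5 is a new bond, and C2-O1 is a new bond. C5-O1 drops to a single bond. C6-C3 drops to a single bond, and so does C8-C2, while C3-C8 rises to a double bond. C2 carries the ester group, C5 carries the dimethoxymethyl group, and the ring oxygen stays bonded to C2 and to C6 from one side of the arrow to the other.

The step drawn here, read from left to right, is a hetero-Diels-Alder reaction of a diene with a heterodienophile.

The calculation locates a saddle point whose reacting atoms form a ring of six atoms, endo with the dimethoxymethyl group as reference. A sceptic wants four things settled about its barrier. How high is it? From which starting point is it counted? What becomes of it when the energy method is exchanged and the structures stay put? Does a surrounding medium move it?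

Before any energy can be quoted, the terms have to be fixed: unless the sentence names something else, read every energy as electronic energy at ωB97M-V/def2-TZVP on geometries from B3LYP-D3(BJ)/def2-SVP in the gas phase and every barrier as measured from the separated molecules. On those terms the answer to the height is a barrier of 21.6 kcal/mol at ωB97M-V/def2-TZVP//B3LYP-D3(BJ)/def2-SVP in the gas phase, in electronic energy, above the separated molecules.

Now the starting point. Two molecules that meet can also settle into a complex, and that complex is the minimum at the reactant end of the path. How far apart do the two possible starting points lie? Counted from the complex of the two partners the barrier in electronic energy at B3LYP-D3(BJ)/def2-SVP in the gas phase is 8.5 kcal/mol higher than counted from the separated molecules. One caution: in a basis of this size each partner borrows the other's basis functions once the two are close, which lowers the complex and the transition state by a few kcal/mol against the separated molecules (basis-set superposition).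

Return now to the energies named at the outset. What climb remains to be quoted from the complex? The calculation arrives at a barrier of 27.5 kcal/mol at ωB97M-V/def2-TZVP//B3LYP-D3(BJ)/def2-SVP in the gas phase, in electronic energy, above the complex of the two partners.

Next comes the method, with each structure held fixed. Keeping the structures of the saddle point and of the minima on both sides as B3LYP-D3(BJ)/def2-SVP gave them, the barrier in electronic energy above the separated molecules in the gas phase is 20.2 kcal/mol at B3LYP-D3(BJ)/def2-SVP, 21.1 kcal/mol at ωB97X-D/def2-SVP, 25.3 kcal/mol at ωB97X-D/def2-TZVP and 21.6 kcal/mol at ωB97M-V/def2-TZVP. Each of these values can then be set against the level that produced the geometries. One comparison reads like this: from B3LYP-D3(BJ)/def2-SVP to ωB97X-D/def2-SVP//B3LYP-D3(BJ)/def2-SVP the barrier, counted from the separated molecules, moves by 0.9 kcal/mol: the two values count as about the same; both barriers are in electronic energy in the gas phase. A second comparison starts from that reference too: from B3LYP-D3(BJ)/def2-SVP to ωB97X-D/def2-TZVP//B3LYP-D3(BJ)/def2-SVP the barrier, counted from the separated molecules, rises by 5.1 kcal/mol; both barriers are in electronic energy in the gas phase.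

Does a surrounding medium shift the count? One continuum treatment comes up for inspection: the barrier, counted from the separated molecules, moves by 0.9 kcal/mol on the way from the gas phase into a conductor-like polarizable continuum model of acetonitrile, at B3LYP-D3(BJ)/def2-SVP, in electronic energy: the two values count as about the same. A second treatment of that medium stands beside it: the barrier, counted from the separated molecules, moves by 0.5 kcal/mol on the way from the gas phase into the SMD (solvation model based on density) continuum model of acetonitrile, at B3LYP-D3(BJ)/def2-SVP, in electronic energy: the two values count as about the same. Then comes the other medium, again in two treatments. The barrier, counted from the separated molecules, moves by 0.6 kcal/mol on the way from the gas phase into a conductor-like polarizable continuum model of toluene, at B3LYP-D3(BJ)/def2-SVP, in electronic energy: the two values count as about the same. The barrier, counted from the separated molecules, moves by 0.6 kcal/mol on the way from the gas phase into the SMD (solvation model based on density) continuum model of toluene, at B3LYP-D3(BJ)/def2-SVP, in electronic energy: the two values count as about the same.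

Where does the step lead, once C6-C5 and C2-O1 exist? The path has a 16.3 kcal/mol reaction energy at B3LYP-D3(BJ)/def2-SVP in the gas phase, in electronic energy, between the minima at the two ends of the path. The step has an 8.3 kcal/mol reaction energy at ωB97M-V/def2-TZVP//B3LYP-D3(BJ)/def2-SVP in the gas phase, in electronic energy, between the minima at the two ends of the path.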